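Look at the two drawn reactants with me: `C/[N:4]=[C:6](\O)[O:5][CH2:7]O` and `[H]/[N:4]=[C:6](\O)[O:5][CH2:7]O`. In each, N4 is doubly bonded to C6, C6 bears a hydroxyl group and O5, and O5 holds the hydroxymethyl carbon C7. What is changed? Only the group on N4, a methyl group in one member and a hydrogen in the other. Where does it sit? On an atom that takes on a bond. Set reactant and product side by side, as in `C/[N:4]=[C:6](\O)[O:5][CH2:7]O>>C[N:4]([C:6](O)=[O:5])[CH2:7]O`. C7-N4 forms. C7-O5 breaks. C6-O5 rises to a double bond, and C6-N4 drops to a single bond. The reacting atoms N4, C6, O5 and C7 make a ring of four atoms at the saddle point.

What would you say from the structures alone? A forecaster who saw no number reasoned that the group on N4 points to the side away from O5. It thought that the lone pair of N4 could reach C7 unhindered by that group. The forecaster argued that a methyl group would push electron density onto N4 and make it the better nucleophile toward C7. It also expected the methyl group to steady the positive charge building on C7 and the more substituted nitrogen that emerges. Against this, the forecaster thought that the methyl group would take up room at a three-coordinate N4 and would steady the reactant as well. The two effects were expected to cancel in part, so the advantage of the methyl member should be limited.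

Now you need energies, and a convention for them: barriers are counted from the reactant as the data set optimised it on its own; unless something else is named they are given in electronic energy, in the gas phase, at B3LYP-D3/TZVP. The energies are the RGD1 data set's own, at B3LYP-D3/TZVP; the set assigned each saddle point to its reaction with a trained classifier and reports no path followed from any of them at a DFT level; bond orders and charges are ours, at B3LYP-D3(BJ)/def2-SVP on the data set's geometries. How do the two barriers stand? The calculation gives that the barrier in electronic energy at B3LYP-D3/TZVP in the gas phase (above the reactant as the data set optimised it on its own) of the methyl member lies 4.7 kcal/mol above that of the hydrogen member. On which member has the advantage: the blind forecast that the methyl member would have the lower barrier does not hold: the barrier in electronic energy at B3LYP-D3/TZVP in the gas phase (above the reactant as the data set optimised it on its own) for the hydrogen member, 40.0 kcal/mol, is lower than that for the methyl member, 44.7 kcal/mol. On the size of the gap: the blind forecast of 2.5 kcal/mol for the gap by which the methyl member would lie below the other, both barriers taken in electronic energy at B3LYP-D3/TZVP in the gas phase (above the reactant as the data set optimised it on its own), came out 7.2 kcal/mol too large.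

Turn to the two saddle points. A word on terms: by bond order is meant the Wiberg bond order in the IAO basis, by charge the IAO charge, at B3LYP-D3(BJ)/def2-SVP on the data set's geometries. The changed group stands on N4. The bond to ask about next is C7-N4, set against C7-O5. According to the calculation, C7-O5 is further along than C7-N4 at the transition state of the methyl member, and at the transition state of the hydrogen member, C7-N4 is less advanced than C7-O5. On the position of the saddle point, the calculation finds that the transition state is central in both members. Side by side, the two members are about the same in the share of its change in bond order that C7-N4 has made, the share of its change in bond order that C7-O5 has made, the charge on C7 and the charge on O5, all at the transition state. What differs, then? Look at the nitrogen itself: the calculation finds that the charge on N4 at the transition state of the methyl member, -0.44 e, is more positive than that at the transition state of the hydrogen member, -0.61 e. And the product side? There the calculation finds that the reaction energy in electronic energy at B3LYP-D3/TZVP in the gas phase (between the molecules of the two sides, each as the data set optimised it on its own) for the methyl member, -21.2 kcal/mol, is higher than that for the hydrogen member, -25.9 kcal/mol.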